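One group separates the two reactions. In the ethyl member the triple bond of `C[C:2]#[C:9]CC` carries an ethyl group on C9; in the hydroxymethyl member, `C[C:2]#[C:9]CO`, the same carbon carries a hydroxymethyl group. The other reactant, `[CH2-]/[N+](C)=C/CC`, is common to both, and C2 bears a methyl group in both. The ethyl member is drawn as `CC/[CH:4]=[N+:7](\C)[CH2-:8].CC[C:9]#[C:2]C>>CC[C@H:4]1[N:7](C)[CH2:8][C:2](C)=[C:9]1CC`, and the hydroxymethyl member as `CC/[CH:4]=[N+:7](\C)[CH2-:8].C[C:2]#[C:9]CO>>CC[C@@H:4]1[N:7](C)[CH2:8][C:2](C)=[C:9]1CO`. In each, two bonds form, C4-C9 and C8-C2, and a ring of five atoms closes through C4, N7, C8, C2 and C9. The varied group therefore sits directly on an atom that gains a bond, while the other new bond ends at the neighbouring carbon, C2.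

This leaves several questions open. What does the exchange do to the barrier? Does the new bond at C9 look different between the two transition states? Does the bond closing at C2, one atom further from the group, differ as well? And where does each reaction end?

The setting, unless another is named: electronic energy, ωB97M-V/def2-TZVP//B3LYP-D3(BJ)/def2-SVP, the gas phase, with a barrier measured from the separated molecules. In the calculation, from the ethyl member to the hydroxymethyl member the barrier in electronic energy above the separated molecules at ωB97M-V/def2-TZVP//B3LYP-D3(BJ)/def2-SVP in the gas phase goes down by 2.8 kcal/mol, from 0.8 kcal/mol to -2.0 kcal/mol.

The discussion now turns to the transition states, one bond at a time. Bond orders are Wiberg bond orders in the IAO basis, at B3LYP-D3(BJ)/def2-SVP. The group stands on C9. The bond to examine next is C4-C9, the one that ends on that atom. C4-C9 at the transition state of the ethyl member, 2.57 Å, is shorter than that bond at the transition state of the hydroxymethyl member, 2.61 Å.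

The second new bond closes at C2, where both members carry the same methyl group. The two members are about the same in the C8-C2 distance, the mean share of their change in bond order that the two forming bonds have made and the synchronicity, all at the transition state.

Which of the two new bonds has come further in each member? C8-C2 and C4-C9 are about equally far along at the transition state of the ethyl member, and C8-C2 and C4-C9 are about equally far along at the transition state of the hydroxymethyl member. The two distances within a single structure form a separate comparison. C8-C2 at the transition state of the ethyl member, 2.52 Å, is shorter than C4-C9, 2.57 Å. For the other member, C8-C2 at the transition state of the hydroxymethyl member, 2.53 Å, is shorter than C4-C9, 2.61 Å.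

Where on the path do these saddle points lie? Judged from the computed structures, the transition state is early in both members.

Each reaction ends in a ring that holds one double bond, between C2 and C9, with the varied group still on C9. How do the two reaction energies compare? The reaction energy in electronic energy between the separate, relaxed molecules of the two sides at ωB97M-V/def2-TZVP//B3LYP-D3(BJ)/def2-SVP in the gas phase for the ethyl member, -90.9 kcal/mol, and that for the hydroxymethyl member, -91.2 kcal/mol, are about the same.

The geometry calculation carries energies of its own, and the reader can set them beside the barriers given above: the barrier in electronic energy above the separated molecules at B3LYP-D3(BJ)/def2-SVP in the gas phase for the ethyl member, -1.4 kcal/mol, is higher than that for the hydroxymethyl member, -4.0 kcal/mol.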